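`[CH2:1]=[S+:2][O-:7].C[C:6]#[C:9]C(F)F`

Two hydrogens sit on C1 of the sulfine `[CH2:1]=[S+:2][O-:7]`, the atom at one end of its three-atom chain. O7, at the other end, carries the negative formal charge, and S2, in the middle, carries the positive one; S2 bears nothing beyond C1 and O7. In the alkyne `C[C:6]#[C:9]C(F)F` the two triple-bonded carbons carry different groups: C6 bears a methyl group, and C9 bears a difluoromethyl group, whose carbon holds two fluorines and one hydrogen. The fluorines stand on the carbon next to C9, outside the set of reacting atoms. The reaction as drawn is `[CH2:1]=[S+:2][O-:7].C[C:6]#[C:9]C(F)F>>C[C:6]1=[C:9](C(F)F)[CH2:1][S:2][O:7]1`. The step drawn here, read from left to right, is a 1,3-dipolar cycloaddition of a sulfine (a thiocarbonyl oxide) to an alkyne.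

The two ends of the sulfine chain add across the alkyne, and each end joins one alkyne carbon. C1-C9 forms between the methylene end and the carbon that bears the difluoromethyl group. O7-C6 forms between the oxygen end and the carbon that bears the methyl group. Of the two ways of joining these ends to the alkyne, this is the one drawn. C1-S2 drops to a single bond, and C9-C6 drops to a double bond, while S2-O7 is drawn as a single bond on both sides of the arrow. At the saddle point C1, S2, O7, C6 and C9 form a ring of five atoms. What is new in the product is a five-membered ring, drawn neutral, in which S2 and O7 stay bonded; C1 keeps its two hydrogens, and the ring double bond carries the methyl group at C6 and the difluoromethyl group at C9.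

On geometries from B3LYP-D3(BJ)/def2-SVP throughout: electronic energies in the gas phase, with barriers from the complex of the two partners. Between M06-2X/def2-TZVP and ωB97M-V/def2-TZVP this step's barrier moves by 0.0 kcal/mol: from 24.2 kcal/mol to 24.2 kcal/mol. In its class, 40 steps computed alike, the same change comes to -0.5 kcal/mol in the median and to between -0.9 kcal/mol and 0.0 kcal/mol in eight of ten: this step lies at the upper edge of that span. Between M06-2X/def2-TZVP and ωB97M-V/def2-TZVP the class's median move is small, -0.5 kcal/mol: on a next step of this class computed alike it is the allowance that counts: 0.5 kcal/mol around the barrier at M06-2X/def2-TZVP with the median added, as in eight of ten or more of these steps. Held against this step: the sum, 23.7 kcal/mol, lies 0.5 kcal/mol from the barrier at ωB97M-V/def2-TZVP, 24.2 kcal/mol: inside the allowance.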